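Which groups sit at the reacting atoms? In the reaction as drawn, `C[C:8]([CH3:1])=[C:5](Cl)[CH:7]=[O:2]>>C[C:8](=[CH2:1])/[C:5](Cl)=[CH:7]\[OH:2]`, C1 is a methyl carbon on C8, and H1 is one of its three hydrogens. C8 bears a second methyl group, unlabelled, and is double-bonded to C5. C5 carries a chlorine atom and C7, and C7 is the aldehyde carbon, with one hydrogen and a double bond to O2.

As drawn, from left to right, this step is a [1,5] sigmatropic shift of hydrogen from a methyl group, cis to the carbonyl group, to the oxygen of an enone or enal, giving a dienol.

Which bonds change between these atoms? The H1-C1 bond breaks and the H1-O2 bond forms. C1-C8 rises to a double bond, C8-C5 drops to a single bond, C5-C7 rises to a double bond, and C7-O2 drops to a single bond.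

What is new in the product? In `[CH2:1]=[C:8](C)/[C:5](Cl)=[CH:7]\[OH:2]`, C1 is a methylene end, and O2 bears the former H1 as a hydroxyl group on C7.

The two barriers are taken from the reactant at its lowest located minimum; one level serves throughout, B3LYP-D3(BJ)/def2-SVP in the gas phase, for geometries and harmonic frequencies too; in this class one molecule passes through the saddle point. To the electronic barrier is added the change in zero-point energy, the energy that a molecule's vibrations keep even at absolute zero. This step's barrier: 28.7 kcal/mol in electronic energy, 26.2 kcal/mol with zero-point energy; the correction is -2.5 kcal/mol. Four in five corrections among 225 counted steps of this class fall between -2.8 kcal/mol and -2.5 kcal/mol; the median is -2.6 kcal/mol; the step told here lies at the upper end of that range. A margin of 0.2 kcal/mol around the electronic barrier less 2.6 kcal/mol took in at least four in five of these steps: keep it for a further step. The rule's answer for this step is 26.1 kcal/mol, the calculated barrier 26.2 kcal/mol; they part by 0.1 kcal/mol: inside the margin.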